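`Clc1cccc(C[C:6]#[CH:3])c1.C1CO[BH:1]O1`

C3-B1 forms, C6-H1 forms and B1-H1 breaks in the step `Clc1cccc(C[C:6]#[CH:3])c1.C1CO[BH:1]O1>>Clc1cccc(C/[CH:6]=[CH:3]/[B:1]2OCCO2)c1`. The step drawn here, read from left to right, is a hydroboration of an alkyne by a free monomeric borane, boron and hydrogen adding to one side over four centres. Partner A is `[CH:3]#[C:6]Cc1cccc(Cl)c1`, which bears C3 and C6, and partner B is `[BH:1]1OCCO1`, which bears B1 and H1.

Reading the drawing: C3 is the alkyne end carrying its own hydrogen, and C6 is the inner alkyne carbon, joined to a methylene on the benzene ring. The chlorine stands meta to that methylene. The ring of partner B has five members, two of them oxygens. B1 carries both ring oxygens and H1. In the product, C3 and C6 are joined by a double bond, with B1 on C3 and the former H1 on C6.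

Open questions for the saddle point: how long are the three bonds there? Which partner gives electrons? What does it cost to bend each partner into shape? How high is the climb, and where does the step end?

Lengths come straight off the optimised structure, which has 1.74 Å for C3-B1 and 1.71 Å for C6-H1 and 1.27 Å for B1-H1 at the transition state. For comparison, the two ends of the path have a B1-H1 distance of 1.20 Å at the reactant end of the path, a C3-B1 distance of 1.55 Å at the product end of the path and a C6-H1 distance of 1.10 Å.

Bond orders come next. The bond orders are of Wiberg's kind, in the IAO basis and the charges are IAO charges, at B3LYP-D3(BJ)/def2-SVP. Which of the three has moved furthest by the saddle point? Taking the bonds one at a time, C3-B1 stands at 54% of its change in bond order at the transition state, C6-H1 stands at 17% of its change in bond order and B1-H1 stands at 30% of its change in bond order. Pairwise, at the transition state, C6-H1 is less advanced than C3-B1, and at the transition state, C3-B1 is further along than B1-H1. And what of the link between C3 and C6, a triple bond in partner A? The same structure has a C3-C6 bond order of 2.20 at the transition state.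

Where does the saddle point lie between the two ends? The three forming and breaking bonds have made 34% of their change in bond order on average, and the saddle point is early. How many stages does the path take, and how evenly do the three bonds move? The path has a single stage, with a synchronicity of 0.70 at the transition state.

Which partner gives electrons? Partner A has given up 0.23 e of charge at the transition state, and partner B has taken up 0.23 e of charge at the transition state.

Energies next, and the convention needs stating once: here the level is ωB97M-V/def2-TZVP//B3LYP-D3(BJ)/def2-SVP in the gas phase, energies are told in electronic energy and a barrier is measured from the separated molecules, save where something else is named. How high is the climb to the saddle point? The calculation gives a 31.9 kcal/mol barrier at ωB97M-V/def2-TZVP//B3LYP-D3(BJ)/def2-SVP in the gas phase, in electronic energy, above the separated molecules.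

What does the bending cost? The electronic distortion energy of partner B at B3LYP-D3(BJ)/def2-SVP in the gas phase, 28.6 kcal/mol, is larger than that of partner A, 9.1 kcal/mol. Once bent into shape, the two partners show an electronic interaction energy of -7.9 kcal/mol between the two distorted partners at the transition state at B3LYP-D3(BJ)/def2-SVP in the gas phase.

Where does the step end? Comparing the two sides gives a -50.5 kcal/mol reaction energy at ωB97M-V/def2-TZVP//B3LYP-D3(BJ)/def2-SVP in the gas phase, in electronic energy, between the separate, relaxed molecules of the two sides.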